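The bonds to be made and broken stand in the reaction as drawn, `Fc1cccc([C:5]#[N+:9][S-:6])c1.CS[CH:1]=[CH2:4]>>CS[C@@H:1]1[C:5](c2cccc(F)c2)=[N:9][S:6][CH2:4]1`. The step drawn here, read from left to right, is a 1,3-dipolar cycloaddition of a nitrile sulfide to an alkene.

C5-C1 and S6-C4 are the two bonds that form. The drawing shows no bond broken outright: C1-C4 drops to a single bond, and C5-N9 drops from a triple bond to a double bond. On the left stands `Fc1cccc([C:5]#[N+:9][S-:6])c1`, the nitrile sulfide, with a formal positive charge on N9 and a formal negative charge on the terminal S6. Its partner, `[CH2:4]=[CH:1]SC`, is methyl vinyl sulfide, the alkene whose two carbons are C1 and C4. On the right stands one neutral molecule, `CS[C@H:1]1[CH2:4][S:6][N:9]=[C:5]1c1cccc(F)c1`, a five-membered ring of three carbons, one nitrogen and one sulfur. C5 carries a phenyl ring with fluorine meta to the point of attachment. C1 carries the methylthio group, and C4 is the methylene end of the alkene. The pairing as drawn joins the carbon end of the nitrile sulfide to the alkene carbon bearing the methylthio group, and the sulfur end to the methylene end. In the product, C1 is a stereocentre, drawn as a single configuration.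

A single level serves throughout, B3LYP-D3(BJ)/def2-SVP in the gas phase, for geometries and harmonic frequencies too; the class is one in which two molecules become one; a reaction energy here is the product side's energy less the reactant side's, taken between the separate, relaxed molecules of the two sides. This step's reaction energy is -44.8 kcal/mol in electronic energy and -41.3 kcal/mol with zero-point energy: a correction of +3.5 kcal/mol. Zero-point energy is what vibrations hold even at absolute zero; two molecules end as one, so free motion has turned into further vibrations, and the product side holds more zero-point energy. Class aside, over 22,029 computed steps in which two molecules become one, none larger than 28 non-hydrogen atoms, the median correction is +4.5 kcal/mol, four in five from +3.4 kcal/mol to +5.6 kcal/mol; where no class is known, add 4.5 kcal/mol to the electronic reaction energy and keep a margin of 1.1 kcal/mol. That margin comes from the classes counted, most of them cycloadditions, and holds less often outside them. Narrowed to this class (792 counted steps) the median correction is +3.8 kcal/mol and four in five fall between +3.3 kcal/mol and +4.6 kcal/mol; this step lies inside that range. For a further step of the class: add 3.8 kcal/mol to its electronic reaction energy to obtain the one with zero-point energy; margin 0.8 kcal/mol, that range's farthest reach from its median; it is the correction's spread that the margin measures: how accurate the reaction energy is at this level is another matter. For this step the coarser estimate is -40.3 kcal/mol, the computed value -41.3 kcal/mol: 1.0 kcal/mol away, inside the coarser rule's margin of 1.1 kcal/mol. Worked with the class's median, -44.8 kcal/mol plus 3.8 kcal/mol comes to -41.0 kcal/mol, 0.3 kcal/mol from the computed -41.3 kcal/mol, inside the class's margin of 0.8 kcal/mol; here the class's rule comes nearer.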